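A hydrogen hops from a ring carbon to the ring nitrogen next door. That was the forecaster's first thought, and I start there too.

I read the drawing before anything else. The reactant is `Nc1ncccn1`, a six-membered ring with two ring nitrogens and an amino group on the carbon between them. With labels the step is `Nc1ncc[cH:1][n:2]1>>Nc1ncc[c-:1][nH+:2]1`. C1 carries H1. N2 is its direct neighbour in the ring. C1-H1 breaks. N2-H1 forms. The product `Nc1ncc[c-:1][nH+:2]1` is drawn with a negative formal charge on C1 and a positive one on N2. The reacting atoms C1, H1 and N2 close a ring of three atoms at the saddle point. That is all the drawing tells me.

Now the forecast, which was made from the structures alone. The forecaster reasoned that the hydrogen would have to cross one ring bond inside a tight triangle. It reasoned that the hydrogen would be poorly bonded to both partners at once. It mistakenly thought the stabilisation of the ring would be given up while the new bond to nitrogen was still incomplete, though the ring in fact stays aromatic. On those grounds it expected a barrier well above that of a proton transfer through a longer bridge. The forecaster thought the amino group could support the positive charge on the protonated nitrogen of the product. It expected the second ring nitrogen to help carry the negative charge. The forecaster judged that these effects would ease the cost of the product only a little. It therefore expected the transition state to lie toward the product side. For the geometry, it pictured the bond from carbon to hydrogen as already stretched. It guessed that the distance from nitrogen to hydrogen would be the shorter of the two.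

I commit to that picture and move to the calculation. Geometry comes before energy. At the start the calculation gives C1-H1 at 1.10 Å at the reactant end of the path. At the other end it gives N2-H1 at 1.02 Å at the product end of the path. Between them, the saddle point has lengths of 1.18 Å for N2-H1 and 1.37 Å for C1-H1 at the transition state. It carries a single imaginary frequency of 1953i cm-1. What moves in that mode? C1-H1 makes up 55% of the stretching of the two forming and breaking bonds in the imaginary mode, and N2-H1 makes up 45% of the stretching of the two forming and breaking bonds in the imaginary mode. On the course of the path, along the path the bonds change in one stage.

Next I ask how far the bonding has changed at the saddle point. One convention is needed: by bond order is meant the Wiberg bond order in the IAO basis, by charge the IAO charge, at B3LYP-D3(BJ)/def2-SVP. The calculation gives N2-H1 with a bond order of 0.47 at the transition state and C1-H1 with a bond order of 0.38. As an overall measure, the two forming and breaking bonds have made 56% of their change in bond order on average.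

Where does the charge go? I take the carbon. The calculation puts 0.03 e on C1 at the reactant end of the path, and then -0.19 e on C1 at the transition state. I take the hydrogen. It gives 0.14 e on H1 at the reactant end of the path, and then 0.34 e on H1 at the transition state. I take the nitrogen. It gives -0.35 e on N2 at the reactant end of the path, and then -0.35 e on N2 at the transition state.

Now the energies. The convention is this: barriers are counted from the minimum at the reactant end of the path; unless something else is named they are given in electronic energy, in the gas phase, at ωB97M-V/def2-TZVP//B3LYP-D3(BJ)/def2-SVP. The calculation gives an 88.3 kcal/mol barrier in electronic energy above the minimum at the reactant end of the path at ωB97M-V/def2-TZVP//B3LYP-D3(BJ)/def2-SVP in the gas phase. For the step as a whole it gives a reaction energy of 44.6 kcal/mol in electronic energy between the minima at the two ends of the path at ωB97M-V/def2-TZVP//B3LYP-D3(BJ)/def2-SVP in the gas phase.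

I go through the guesses one at a time. On the height of the climb, the blind forecast of 66.0 kcal/mol for the barrier in electronic energy above the minimum at the reactant end of the path at ωB97M-V/def2-TZVP//B3LYP-D3(BJ)/def2-SVP in the gas phase came out 22.3 kcal/mol too low. On the bond to nitrogen, the blind forecast of 1.28 Å for N2-H1 at the transition state came out 0.10 Å too long, which counts as a hit. On the bond to carbon, the forecast of 1.35 Å for C1-H1 came out 0.02 Å too short, which counts as a hit. On where the saddle point sits along the path, the blind forecast that the transition state would be late does not hold: the transition state is central.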